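`[H]/N=C\[C-:8]1[CH2:7][N+:6]1(C)C`

Student: Which bonds are made and broken at N6, C7 and C8 in `[H]/N=C\[C-:8]1[CH2:7][N+:6]1(C)C>>[H]/N=C\[C:8](=[CH2:7])[N:6](C)C`?

Tutor: In this step a carbon-nitrogen bond breaks and a carbon-carbon single bond becomes a double bond; the steps of its class, steps that start from one molecule, taken from a public data set and computed anew, all share this pattern of bonds between the same elements. The class takes in which changing bonds share an atom and leaves out all else in a structure; in size the members go up to 10 non-hydrogen atoms.

Start with the reactant as drawn. It is one molecule built on a three-membered ring of N6, C7 and C8. N6 carries two methyl groups and a formal positive charge. C7 is a methylene carbon, bonded to N6 and to C8. C8 carries a formal negative charge, and its third bond goes to the side chain, an imine group whose carbon bears one hydrogen and whose nitrogen bears one hydrogen. The two formally charged atoms, N6 and C8, are directly bonded to each other. N6-C7 breaks, and the ring opens. C8-C7 rises to a double bond. Every bond in the product joins atoms that are already bonded in the reactant. The product has no ring and carries no formal charge: C7 is now a methylene end, double-bonded to C8; C8 bears that double bond, the imine side chain and N6; N6 is a neutral nitrogen with three single bonds, to C8 and to the two methyl groups.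

The geometries come from B3LYP-D3(BJ)/def2-SVP; the barriers, electronic energies in the gas phase, count from the minimum at the reactant end of the path. 13.2 kcal/mol at B3LYP-D3(BJ)/def2-SVP, 17.4 kcal/mol at ωB97M-V/def2-TZVP: this step's barrier moves by +4.2 kcal/mol between the two. In its class, 87 steps computed alike, the same change comes to +2.2 kcal/mol in the median and to between +0.6 kcal/mol and +4.3 kcal/mol in eight of ten: this step lies inside that span. The rule to carry over to a next step of this class computed alike: barrier at B3LYP-D3(BJ)/def2-SVP plus the class's median gives the barrier at ωB97M-V/def2-TZVP, within 2.1 kcal/mol for eight of ten or more of the steps counted. With nothing added this step's barriers at B3LYP-D3(BJ)/def2-SVP and at ωB97M-V/def2-TZVP lie 4.2 kcal/mol apart; adding the median gives 15.4 kcal/mol and leaves 2.0 kcal/mol: within the allowance. This step belongs to the 87 steps counted.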